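A: How much does a barrier differ from one level of theory to another?

B: Let us take a single step and begin with the drawing: `C[C@@H:7](c1ncco1)[OH:3].C1CC1[N:1]=[CH2:6]>>C[C:7](c1ncco1)=[O:3].C1CC1[NH:1][CH3:6]`. C7 carries a methyl group, the hydroxyl oxygen O3 with its hydrogen H3, the hydrogen H7, and a five-membered ring holding one oxygen and one nitrogen, joined through the ring carbon that lies between those two atoms. In the partner on the right of the plus sign, N1 bears a three-membered carbon ring and is double-bonded to C6, a methylene end. Now read across the arrow. The bonds O3-H3 and H7-C7 break; the bonds H3-N1 and H7-C6 form. C7-O3 rises to a double bond, and C6-N1 drops to a single bond.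

The step drawn here, read from left to right, is an uncatalysed transfer of two hydrogens from an alcohol to an imine.

Now to your question. The saddle point and the minima on both sides of it were optimised at B3LYP-D3(BJ)/def2-SVP. The other two levels, M06-2X/6-31G(d) and ωB97X-D/def2-SVP, are single points on those geometries. Three things are open. What does going to each of the other two levels do to the barrier? How high is the barrier at each of the three levels? And what is the reaction energy at each of them?

One convention holds for what comes next: energies are given in electronic energy at B3LYP-D3(BJ)/def2-SVP in the gas phase and a barrier is counted from the separated molecules, unless something else is named.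

We start with the shifts, taking one level after the other. From B3LYP-D3(BJ)/def2-SVP to M06-2X/6-31G(d)//B3LYP-D3(BJ)/def2-SVP the barrier, counted from the separated molecules, rises by 8.9 kcal/mol; both barriers are in electronic energy in the gas phase. Turning to the remaining level, from B3LYP-D3(BJ)/def2-SVP to ωB97X-D/def2-SVP//B3LYP-D3(BJ)/def2-SVP the barrier, counted from the separated molecules, rises by 4.4 kcal/mol; both barriers are in electronic energy in the gas phase.

With the shifts in hand, we can write down the barriers themselves, beginning with the level of the geometries and keeping the same order. On the geometries optimised at B3LYP-D3(BJ)/def2-SVP, the saddle point's and those of the minima on both sides, the barrier in electronic energy above the separated molecules in the gas phase comes to 19.1 kcal/mol at B3LYP-D3(BJ)/def2-SVP, 28.0 kcal/mol at M06-2X/6-31G(d) and 23.5 kcal/mol at ωB97X-D/def2-SVP.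

Now the two ends of the step, with the saddle point left aside. The calculation finds a -10.6 kcal/mol reaction energy in electronic energy between the separate, relaxed molecules of the two sides at B3LYP-D3(BJ)/def2-SVP in the gas phase. For the same two sides of the arrow, the next level has a -10.1 kcal/mol reaction energy in electronic energy between the separate, relaxed molecules of the two sides at M06-2X/6-31G(d)//B3LYP-D3(BJ)/def2-SVP in the gas phase. The third level, finally, has a -11.3 kcal/mol reaction energy in electronic energy between the separate, relaxed molecules of the two sides at ωB97X-D/def2-SVP//B3LYP-D3(BJ)/def2-SVP in the gas phase.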